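The bonds to account for in `OC([C@@]1([C@H]([CH:4]N)C1)COCc1ccccc1)=O.[CH:2](C#N)=[CH2:3]>>N[C@@H:4]([C@@H]1C[C@@]1(C(O)=O)COCc1ccccc1)[CH2:3][CH:2]C#N`: C4-C3 has to be made, and no bond is drawn as broken. C3-C2 drops to a single bond. As drawn, the step is an addition of a carbon radical to an alkene with an acceptor group.

What sits on the reacting atoms? C4 carries one hydrogen and an amino group, and its third bond goes to a ring carbon. That ring is three-membered, and another of its carbons carries a carboxylic acid group and a benzyloxymethyl group. C3 is a methylene end, and C2, its neighbour, carries the cyano group. The new bond goes to C3, the alkene carbon without the cyano group.

What has to be known next? How close do C4 and C3 come at the transition state, and does C3-C2 there look like a double bond or a single one? A reference comes from the acrylonitrile, which has C3-C2 of length 1.33 Å at the path's start. The optimised saddle structure has C4-C3 of length 2.31 Å in the transition structure, beside C3-C2 measuring 1.36 Å in the transition structure. And the same two bonds in the product? The calculation places C4-C3 at 1.56 Å at the path's end, beside C3-C2 of length 1.49 Å at the product end of the path.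

Lengths say nothing about cost, so two questions remain: how large is the barrier, and where does the step finish? To be plain about what is counted: the measure is gas-phase electronic energy, from the partners' complex. Behind both energies and geometries stands OrbMol v2, a neural network potential. The climb comes out as a barrier of 1.3 kcal/mol. The step finishes with a reaction energy of -21.3 kcal/mol, between the path's two minima. Only one starting conformer and arrangement of the partners was followed. The potential imitates ωB97M-V in def2-TZVPD.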